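`[H]/N=[C:7]1\[CH:1]=N[CH:8]=[C:9]1O`

Two bonds carry this rearrangement: C8-C1 forms and C7-C1 breaks. The labelled reaction is `[H]/N=[C:7]1\[CH:1]=N[CH:8]=[C:9]1O>>N=[C:7]=[C:9](O)[CH:8]1N=[CH:1]1`.

What do the drawn structures say? The reactant `[H]/N=[C:7]1\[CH:1]=N[CH:8]=[C:9]1O` is a ring of five atoms. Going round it, C7 is joined to C1, C1 to the ring nitrogen, that nitrogen to C8, C8 to C9, and C9 to C7 again. C7 carries the imine nitrogen outside the ring, and C9 carries the hydroxyl group.

In the product `N=[C:7]=[C:9](O)[CH:8]1[CH:1]=N1` the atoms C1, C8 and the ring nitrogen make up a ring of three atoms. C7 is now part of an open chain, bonded to its nitrogen on one side and to C9 on the other. C9 keeps its hydroxyl group and holds the small ring through C8.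

Two further bonds change their order. C9-C7 rises to a double bond. C9-C8 drops to a single bond. C1 moves from C7 to C8. The four carbons C1, C7, C9 and C8 are the reacting atoms; at the transition state they form a ring of four atoms.

That leaves several questions. How does the molecule look partway along the path, and what has been paid in energy there? Where on the path does the transition state lie? How long are the two changing bonds at that place? How high is the barrier? Does the path run through one stage or through several?

Two conventions come before any number. For the energies, unless something else is named, an energy here is an electronic energy at B3LYP-D3(BJ)/def2-SVP in the gas phase, and a barrier is counted from the minimum at the reactant end of the path. For the bonds, by bond order is meant the Wiberg bond order in the IAO basis, by charge the IAO charge.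

Now the path, taken from the reactant end. The thing to look at is C1 and its distances to its two partners, C7 and C8. In the computed path, 27% into the stretch of the path in which the bonds change, the electronic energy at B3LYP-D3(BJ)/def2-SVP in the gas phase stands at 64.3 kcal/mol above the minimum at the reactant end of the path; C8-C1 is 1.88 Å long (bond order 0.18), C7-C1 is 1.77 Å long (0.78).

How many stages are there on the way? According to the calculation, the path has a single stage.

When does each of the two bonds reach the middle of its own change? For the new bond, C8-C1 reaches half of its change at 49% of the stretch of the path in which the bonds change. For the old bond, C7-C1 reaches half of its change at 55% of that stretch.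

Where is the top? The same two distances at C1 are to be read again there, along with their bond orders. On the computed path the transition state lies at 59% of that stretch, and judged by how far the bond changes have come, the transition state is central.

What does the molecule look like at that place? 59% into the stretch of the path in which the bonds change, the electronic energy at B3LYP-D3(BJ)/def2-SVP in the gas phase stands at 83.9 kcal/mol above the minimum at the reactant end of the path; C8-C1 is 1.65 Å long (bond order 0.63), C7-C1 is 1.97 Å long (0.44).

How high, then, is the barrier? From the geometry's own level comes a barrier in electronic energy above the minimum at the reactant end of the path at B3LYP-D3(BJ)/def2-SVP in the gas phase that comes to 83.9 kcal/mol. The second level, applied to the same geometries, yields a barrier in electronic energy above the minimum at the reactant end of the path at ωB97M-V/def2-TZVP//B3LYP-D3(BJ)/def2-SVP in the gas phase that comes to 84.7 kcal/mol.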